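A: Faced with `c1c(csc1)-c1[c:1](nc(-c2ccc(cc2)F)o1)[CH:9]C.C(#N)[CH:8]=[CH2:2]>>[C@@H:9]([c:1]1nc(-c2ccc(F)cc2)oc1-c1cscc1)(C)[CH2:2][CH:8]C#N`, the forecaster thought that the radical at C9 should be stabilised by conjugation into the ring, much like a benzylic radical.

B: From the drawing, C9 bears a methyl group and is bonded to C1 of the oxazole, while C8 bears the cyano group. C9-C2 forms and C2-C8 becomes a single bond. The step is an addition of a carbon radical to an alkene that carries an acceptor group. What would that stabilisation mean for the barrier?

A: The forecaster reasoned that the addition would give up part of that stabilisation. It expected a step only moderately exothermic and a barrier clearly above that of a simple alkyl radical.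

B: Anything pulling the other way?

A: The forecaster reasoned that the electron-poor alkene should suit a radical with some nucleophilic character. It argued that charge transfer from the ring system toward the cyano alkene should lower the barrier somewhat. The forecaster thought that the imine-like nitrogen of the oxazole would make the ring less donating.

B: And the methyl group?

A: The forecaster thought that it would make the radical slightly more nucleophilic, with small and partly opposing effects.

B: What about the two molecules before they react?

A: The forecaster pictured the flat ring system bound to acrylonitrile. It expected that binding to be largely given up at the saddle point, and that should raise the barrier.

B: And the forming bond?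

A: The forecaster judged that a stabilised radical should give a transition state somewhat later than for reactive alkyl radicals. It expected the forming bond to be long all the same.

B: What stands behind the numbers?

A: The source of coordinates and energies is OrbMol v2 (a neural network potential). Barriers count from the two partners' complex, in gas-phase electronic energy.

B: How high is the climb?

A: The calculation gives a barrier of 11.7 kcal/mol. The blind guess of 11.0 kcal/mol for the barrier lies 0.7 kcal/mol under the calculated value. A single conformer and arrangement of the partners was followed, and a lower one may exist.

B: And the energy of the step as a whole?

A: Next comes a -12.4 kcal/mol reaction energy, from start to end of the path.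

B: Now the geometry. What do the two bonds beside the new one show?

A: The acrylonitrile double bond has C2-C8 at 1.33 Å at the path's start, C2-C8 at 1.37 Å in the transition structure and C2-C8 at 1.49 Å at the end of the path. The bond between the radical carbon and the ring has C9-C1 of length 1.38 Å at the reactant end, C9-C1 at 1.43 Å at the saddle and C9-C1 at 1.50 Å at the path's end.

B: And the new bond?

A: The optimised structures show C9-C2 at 1.55 Å at the path's product end and C9-C2 at 2.16 Å at the saddle. The forecast of 2.25 Å for C9-C2 is 0.09 Å longer than the calculated value. The potential stands in for ωB97M-V/def2-TZVPD.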